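The forecaster could see structures and nothing computed: the two reactants, the product, the bonds that change, the level and the medium, with no energy, length or charge among them. The step as drawn is `[CH2:9]=[O+:6][O-:5].Clc1cccc([CH:3]=[CH2:7])c1>>Clc1cccc([C@@H:3]2[O:5][O:6][CH2:9][CH2:7]2)c1`. As drawn, from left to right, this step is a 1,3-dipolar cycloaddition of a carbonyl oxide to an alkene. Partner A is `[CH2:9]=[O+:6][O-:5]`, which bears O5, O6 and C9, and partner B is `[CH2:7]=[CH:3]c1cccc(Cl)c1`, which bears C3 and C7. In partner A, O5 is the terminal oxygen with the formal negative charge, O6 carries the formal positive charge, and C9 is joined to O6 by a double bond. In partner B, C3 carries the aryl ring and C7 is the methylene end of the alkene, and the chlorine stands meta to the vinyl group. Two bonds form, C9-C7 and O5-C3. C9-O6 drops to a single bond, and C7-C3 drops to a single bond. The product carries a five-membered ring with two neighbouring oxygen atoms.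

From these structures the forecaster reasoned that the carbonyl oxide should be strongly polarized. It reasoned that such a dipole should be very reactive toward alkenes, and it expected a low barrier above the complex. The meta chlorine was thought to lower the nucleophilicity of the alkene slightly, which should raise the barrier a little. The forecaster concluded that a very reactive dipole and a very exothermic reaction should give an early transition state. Both forming bonds should still be long there. The forecaster reasoned that the polar interaction should be strongest in the oxygen-carbon bond, and that this bond should be somewhat shorter than the carbon-carbon bond. The benzylic stabilization was expected to keep that difference moderate.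

The saddle point on this path has the endo shape and comes with a single imaginary frequency of 143i cm-1. The optimised structure places C9-C7 at 2.51 Å at the transition state. The forecast of 2.30 Å for C9-C7 is 0.21 Å shorter than the calculated value. For the other forming bond, the geometry has O5-C3 at 2.54 Å. The forecast of 2.12 Å for O5-C3 is 0.42 Å shorter than the calculated value. The path ends with C9-C7 at 1.53 Å at the product end of the path and O5-C3 at 1.43 Å. In the motion across the saddle point, of the stretching of the two forming bonds in the imaginary mode, C9-C7 makes up 74%.

Bond orders and charges describe the same structure. The charges are IAO charges and the bond orders are of Wiberg's kind, in the IAO basis, at B3LYP-D3(BJ)/def2-SVP. The forming bonds show a C9-C7 bond order of 0.19 at the transition state and an O5-C3 bond order of 0.12. The two drawn double bonds show a C9-O6 bond order of 1.46 and a C7-C3 bond order of 1.72. Between the partners, partner A has taken up 0.05 e of charge at the transition state, and partner B has given up 0.05 e of charge at the transition state. How far have the new bonds come? C9-C7 has covered 18% of the way to its product bond order at the transition state, and O5-C3 has covered 12% of the way to its product bond order. On average the two forming bonds stand at 15% of their change in bond order, with a synchronicity of 0.80 at the transition state. The blind forecast that the transition state would be early holds: the saddle point is early.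

The energies come next. The level is ωB97X-D/def2-TZVP//B3LYP-D3(BJ)/def2-SVP in the gas phase and the energies are given in electronic energy, unless something else is named; a barrier is counted from the complex of the two partners. Deforming the two molecules to their saddle-point shapes has a price: the electronic distortion energy of partner B at B3LYP-D3(BJ)/def2-SVP in the gas phase, 1.0 kcal/mol, is smaller than that of partner A, 2.3 kcal/mol. The two deformed molecules then meet with an electronic interaction energy of -10.1 kcal/mol between the two distorted partners at the transition state at B3LYP-D3(BJ)/def2-SVP in the gas phase. Over the whole step the calculation has a reaction energy in electronic energy between the minima at the two ends of the path at ωB97X-D/def2-TZVP//B3LYP-D3(BJ)/def2-SVP in the gas phase that comes to -60.8 kcal/mol. For the climb itself, on the geometries optimised at B3LYP-D3(BJ)/def2-SVP, the saddle point's and those of the minima on both sides, the barrier in electronic energy above the complex of the two partners in the gas phase comes to 1.9 kcal/mol at B3LYP-D3(BJ)/def2-SVP, 3.4 kcal/mol at B3LYP/6-31G(d), 1.4 kcal/mol at PBE0-D3(BJ)/def2-TZVP, 3.4 kcal/mol at ωB97X-D/6-311+G(d,p) and 3.7 kcal/mol at ωB97X-D/def2-TZVP. The blind forecast of 6.0 kcal/mol for the barrier in electronic energy above the complex of the two partners at ωB97X-D/def2-TZVP//B3LYP-D3(BJ)/def2-SVP in the gas phase lies 2.3 kcal/mol over the calculated value.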